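In `C/[N:7]=[C:4](\C)[CH-:1][N+:6]#[C:3]C(F)F>>C[n:7]1[c:4](C)[cH:1][n:6][c:3]1C(F)F`, N7 bears a methyl group and C3 a difluoromethyl group, and these two atoms are the ones that become bonded. The step drawn here, read from left to right, is a ring closure of a C-imidoyl nitrile ylide to an imidazole. The reactant `C/[N:7]=[C:4](\C)[CH-:1][N+:6]#[C:3]C(F)F` is an open chain. N7 is double-bonded to C4, which carries a further methyl group. C4 is joined to C1, a carbon with one hydrogen and the formal negative charge. C1 is joined to N6, which has the formal positive charge and a triple bond to C3. C3-N7 forms between the atoms at either end of this stretch and closes a ring. The product `C[c:4]1[cH:1][n:6][c:3](C(F)F)[n:7]1C` is an imidazole with a five-membered ring and no formal charge. With the product drawn in its alternating form, C4-N7 drops to a single bond, C1-C4 rises to a double bond, and C3-N6 drops from a triple to a double bond. N7 in the product has three neighbours: its methyl carbon, C3 and C4. As its zero a barrier has the reactant at its lowest located minimum; barriers are told in electronic energy, at B3LYP-D3(BJ)/def2-SVP; the structures are the gas-phase ones throughout, and a solvent model is laid on them in single-point calculations. For this step the calculation gives a barrier of 2.4 kcal/mol in the gas phase and of 3.7 kcal/mol in a conductor-like polarizable continuum model of acetonitrile: a change of +1.3 kcal/mol. With 64 steps of this class counted, a median shift of +0.9 kcal/mol is found, and a span of +0.4 kcal/mol to +1.3 kcal/mol for eight of ten; this step, itself counted, lies at the upper edge of that span. If a further step of this class is in question, the estimate of the barrier in the conductor-like model of acetonitrile is the value in the gas phase plus 0.9 kcal/mol; that estimate has a margin of 0.5 kcal/mol, the span's greatest distance from the median; that margin is on the change of medium alone; with 0.5 kcal/mol of margin on 0.9 kcal/mol, eight cases of ten share the sign of the shift, while its size runs from +0.4 kcal/mol to +1.3 kcal/mol. On the present step 2.4 kcal/mol plus 0.9 kcal/mol comes out at 3.3 kcal/mol; in the conductor-like model of acetonitrile the calculation finds 3.7 kcal/mol, and that leaves 0.4 kcal/mol, inside the margin; with nothing added the gap would be 1.3 kcal/mol.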